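`CC(C)C[C@@:7]1([N:5](C)C)[N:2]=[N:1]1`

The bonds that have to be broken are C7-N2 and C7-N1, in the reaction `CC(C)C[C@@:7]1([N:5](C)C)[N:2]=[N:1]1>>CC(C)C[C:7][N:5](C)C.[N:2]#[N:1]`. As drawn, from left to right, this step is a loss of dinitrogen from a diazirine to a carbene. On the left stands one molecule, `CC(C)C[C:7]1([N:5](C)C)[N:2]=[N:1]1`. Its three-membered ring is made of C7, N1 and N2, with N2 and N1 joined by a double bond. C7 is the one carbon in that ring, and it has four bonds and no hydrogen: one each to N1 and N2, one to the dimethylamino nitrogen N5, and one to the methylene end of an isobutyl group. N5 carries two methyl groups, and the isobutyl group branches at the carbon next to its methylene end. On the right stand two molecules. One of them, `CC(C)C[C:7][N:5](C)C`, has C7 with two neighbours, N5 and that methylene carbon, and neither ring nitrogen; the drawing gives this atom no hydrogen and no charge. The other, `[N:2]#[N:1]`, is dinitrogen, made of N1 and N2 alone, and the drawing gives that pair a triple bond. The right side holds no bond between two atoms that were apart on the left. Only the level of the energy changes: the geometries are those of B3LYP-D3(BJ)/def2-SVP; electronic energies in the gas phase are used throughout; by reaction energy is meant the difference between the separate, relaxed molecules of the two sides. This step's reaction energy is -19.1 kcal/mol at B3LYP/def2-SVP and -14.2 kcal/mol at B3LYP-D3(BJ)/def2-SVP: a shift of +4.9 kcal/mol. Over 107 counted steps of this class, the same change of level shifts the reaction energy by +3.3 kcal/mol in the median, by +2.5 kcal/mol to +4.5 kcal/mol in eight of ten; this step, one of those counted, lies over that span. On a further step of the class, add 3.3 kcal/mol to the value at B3LYP/def2-SVP, and the result estimates its reaction energy at B3LYP-D3(BJ)/def2-SVP, allowing 1.2 kcal/mol, that span's farthest reach from its median; that margin is on the change of level alone. This step by the rule: -19.1 kcal/mol plus 3.3 kcal/mol comes to -15.8 kcal/mol, against -14.2 kcal/mol at B3LYP-D3(BJ)/def2-SVP, 1.6 kcal/mol away, outside the margin. This step's reaction energy is better taken from ωB97M-V/def2-TZVP, which on the same geometries gives -20.4 kcal/mol.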